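`CCC/[CH:2]=[CH:1]/[CH2:8][O:3][C:5]#[N:9]`

The bond to make is N9-C2 and the bond to break is O3-C8, in the reaction `CCC/[CH:2]=[CH:1]/[CH2:8][O:3][C:5]#[N:9]>>CCC[C@H:2]([CH:1]=[CH2:8])[N:9]=[C:5]=[O:3]`. As drawn, from left to right, this step is a [3,3]-sigmatropic rearrangement of an allylic cyanate or thiocyanate to an isocyanate or isothiocyanate. The reactant, `CCC/[CH:2]=[CH:1]/[CH2:8][O:3][C:5]#[N:9]`, is an open chain with no ring and no formal charge. Reading along it from the left, a propyl group sits on C2, and C2 is double-bonded to C1, with the double bond drawn trans. C2 and C1 each carry one hydrogen. C1 is joined to the methylene carbon C8, C8 holds the oxygen O3, and O3 holds the cyano group, in which C5 is triple-bonded to N9. The atoms that matter make a stretch of six: C2, C1, C8, O3, C5 and N9. The propyl group stays a bystander, attached to C2 on both sides of the arrow.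

N9-C2 is the new bond, and it joins the two ends of that stretch. O3-C8 is lost, which takes the oxygen off the methylene carbon. C5-O3 rises to a double bond, and N9-C5 goes from a triple bond to a double bond. C8-C1 rises to a double bond, and C1-C2 drops to a single bond. In the calculation, the reacting atoms form a ring of six atoms at the saddle point.

The product, `[CH2:8]=[CH:1][C@@H:2](CCC)[N:9]=[C:5]=[O:3]`, is an isomer of the reactant and is again an open chain. C2 now bears the nitrogen, and it is drawn as a stereocentre. C1 and C8 make up a vinyl group on C2, with C8 as a methylene end. N9, C5 and O3 make up an isocyanate group.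

Both barriers are electronic energies in the gas phase, counted from the reactant at its lowest located minimum, on geometries from B3LYP-D3(BJ)/def2-SVP. This step's barrier is 15.9 kcal/mol at B3LYP/def2-SVP and 13.5 kcal/mol at B3LYP-D3(BJ)/def2-SVP: it moves by -2.4 kcal/mol. Among the 165 steps of its class computed alike the median move is -1.8 kcal/mol; between -2.7 kcal/mol and -0.8 kcal/mol lie eight of ten: this step lies inside that span. A next step of this class computed alike: its barrier at B3LYP/def2-SVP plus the class's median, give or take 1.0 kcal/mol, is what to expect at B3LYP-D3(BJ)/def2-SVP: it held in eight of ten or more of these steps. This step's own sum, 14.1 kcal/mol, misses its barrier at B3LYP-D3(BJ)/def2-SVP by 0.6 kcal/mol: within the allowance.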